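How high is the barrier for this step, `O=[S@@:9]1[CH2:7][CH:6]=[CH:1][C@H:8](C(F)F)[O:5]1>>O=[S:9]=[O:5].FC(F)/[CH:8]=[CH:1]\[CH:6]=[CH2:7]`, and what does its transition state look like?

On seeing these structures, the forecaster judged that the carbon-sulfur bond C7-S9 would already be long and soft in the reactant. Before we go on with that thought, look at the drawing with me, atom by atom. The ring has six atoms: S9, O5, C8, C1, C6 and C7. S9 carries a further oxygen outside the ring and is bonded to O5 and C7. C8 carries the difluoromethyl group and is bonded to O5 and C1, and C1 and C6 share the double bond of the ring. C7-S9 and C8-O5 are the two bonds that break. Now read the right-hand side. O5 stays on S9, and S9 keeps its other oxygen, so sulfur dioxide leaves as one molecule, and O5-S9 rises to a double bond. The four carbons C7, C6, C1 and C8 remain as a chain, with the difluoromethyl group still on C8. In that chain C6-C1 drops to a single bond, while C7-C6 and C1-C8 rise to double bonds. As drawn, from left to right, this step is a retro-hetero-Diels-Alder loss of sulfur dioxide from a sultine to a diene.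

The drawing tells you which bonds change. It says nothing yet about the lengths at the transition state or about the height of the path, so let us return to the forecaster's line of thought. The forecaster reasoned that S9 would take up its new double bond to O5 as the fragments separated. The forecaster pictured partial cationic character at C8 as C8-O5 loosened, with the alkene between C1 and C6 pushing toward C8. The forecaster argued that the difluoromethyl group on C8 would withdraw electrons, resist that positive charge and hold back the carbon-oxygen cleavage. The forecaster concluded that the transition state would have C7-S9 stretched considerably and C8-O5 only moderately extended. The forecaster judged that the transition state would be central, with both bonds stretched part of the way toward separation. The forecaster reasoned that this ring should open on modest heating, and that the barrier should sit at a height to match.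

Now set those thoughts aside and go through the calculation, one question at a time. Start at the transition state itself, which the calculation locates with a single imaginary frequency of 391i cm-1. C7-S9 makes up 26% of the stretching of the two breaking bonds in the imaginary mode, and C8-O5 makes up 74% of the stretching of the two breaking bonds in the imaginary mode.

Next come the two lengths, taken one bond at a time. The path begins with C7-S9 at 1.88 Å at the reactant end of the path and reaches C7-S9 at 2.35 Å at the transition state. The forecast of 2.45 Å for C7-S9 came out 0.10 Å too long, which counts as a hit. Now the carbon-oxygen bond, where the path begins with C8-O5 at 1.43 Å at the reactant end of the path and reaches C8-O5 at 1.96 Å at the transition state. On this length, the forecast of 2.05 Å for C8-O5 came out 0.09 Å too long, which counts as a hit. Still, C8-O5 has lengthened slightly more than C7-S9, so the guess that C7-S9 would stretch more does not hold.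

How far have the bonds come at that point? The charges are IAO charges and the bond orders are of Wiberg's kind, in the IAO basis, at B3LYP-D3(BJ)/def2-SVP. The bond order of C7-S9 at the transition state, 0.39, and that of C8-O5, 0.38, are about the same. Along the carbon chain, the optimised structure has a bond order of 1.43 for C7-C6 at the transition state, a bond order of 1.44 for C6-C1 and a bond order of 1.38 for C1-C8. Between oxygen and sulfur stands a bond order of 1.12 for O5-S9. C7-S9 has covered 55% of the way to its product bond order, and C8-O5 has covered 59% of the way to its product bond order. The two breaking bonds have made 57% of their change in bond order on average, with a synchronicity of 0.96 at the transition state. The blind forecast that the transition state would be central holds: the transition state is central. Along the path the bonds change in one stage.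

Only the energies remain, so here is what they mean. What follows is free energy (harmonic, 1 atm) at ωB97M-V/def2-TZVP on geometries from B3LYP-D3(BJ)/def2-SVP in the gas phase wherever nothing else is named, with each barrier counted from the reactant at its lowest located minimum. For the two ends of the step, the calculation gives a -6.5 kcal/mol reaction energy in free energy (harmonic, 1 atm) between the separate, relaxed molecules of the two sides at ωB97M-V/def2-TZVP//B3LYP-D3(BJ)/def2-SVP in the gas phase. The climb to the transition state is your original question, and the step has a barrier of 32.7 kcal/mol in free energy (harmonic, 1 atm) above the reactant at its lowest located minimum at ωB97M-V/def2-TZVP//B3LYP-D3(BJ)/def2-SVP in the gas phase. The blind forecast of 30.0 kcal/mol for the barrier in free energy (harmonic, 1 atm) above the reactant at its lowest located minimum at ωB97M-V/def2-TZVP//B3LYP-D3(BJ)/def2-SVP in the gas phase came out 2.7 kcal/mol too low.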